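The question is how the exo and endo paths compare when `[CH2:1]=[CH:7][CH:4]=[CH2:2]` adds across the carbonyl group of `C1CC1[CH:3]=[O:8]`.

C3, the carbonyl carbon of the aldehyde, carries the cyclopropyl ring and one hydrogen, and it is doubly bonded to O8. C1 and C2 are the two methylene ends of the diene. C7 is joined to C1 and C4 is joined to C2, and these two inner carbons link the ends. Only hydrogen sits on these four diene carbons. Two bonds form, C1-C3 and C2-O8. C7-C4 rises to a double bond, while C1-C7, C4-C2 and C3-O8 each drop to a single bond. The new ring of the drawn product holds six atoms: O8, C3, C1, C7, C4 and C2. Both paths make the same bonds and go by different names: as drawn, the exo path ends at `[CH:4]1=[CH:7][CH2:1][C@H:3](C2CC2)[O:8][CH2:2]1`, the endo path at `[CH:4]1=[CH:7][CH2:1][C@@H:3](C2CC2)[O:8][CH2:2]1`, and the two drawings are mirror images. The configuration marked at C3 is arbitrary, since each path gives both enantiomers.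

From the structures alone, the forecaster reasoned that the paths would differ through the cyclopropyl group on C3. It thought that the saturated ring would offer at best a weak attraction to the diene termini. In the endo form the forecaster expected that ring and its hydrogens to lie beneath C7 and C4 and the hydrogens on C1. In the exo form only the small aldehyde hydrogen should face the diene. The forecaster judged that this contact would outweigh the weak attraction. The forecaster expected that the exo barrier would lie below the endo barrier. The forecaster reasoned that the compact group and the weak attraction would hold that gap down.

What follows is electronic energy at ωB97M-V/def2-TZVP on geometries from B3LYP-D3(BJ)/def2-SVP in the gas phase wherever nothing else is named, with each barrier counted from the separated molecules. On the direction of the gap, the blind forecast that the exo path would have the lower barrier does not hold: the barrier in electronic energy above the separated molecules at ωB97M-V/def2-TZVP//B3LYP-D3(BJ)/def2-SVP in the gas phase on the endo path, 29.0 kcal/mol, is lower than that on the exo path, 30.1 kcal/mol. The blind forecast of 1.3 kcal/mol for the gap by which the exo path would lie below the other, both barriers taken in electronic energy above the separated molecules at ωB97M-V/def2-TZVP//B3LYP-D3(BJ)/def2-SVP in the gas phase, came out 2.4 kcal/mol too large.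

The endo path is favoured over the exo path, of the paths computed, and the barrier in electronic energy above the separated molecules at ωB97M-V/def2-TZVP//B3LYP-D3(BJ)/def2-SVP in the gas phase of the exo path lies 1.1 kcal/mol above that of the endo path.

How do the two transition states look? By bond order is meant the Wiberg bond order in the IAO basis, by charge the IAO charge, at B3LYP-D3(BJ)/def2-SVP. The reacting atoms form a ring of six atoms in each transition state. The exo structure has lengths of 2.08 Å for C1-C3 and 1.99 Å for C2-O8 at the exo transition state. The endo structure has lengths of 2.05 Å for C1-C3 and 2.00 Å for C2-O8 at the endo transition state. As for the position along the path, the transition state is central in both paths. Set side by side at the saddle points, the two paths are about the same in the C2-O8 distance, the charge on C1, the charge on C2, the charge on C3 and the charge on O8, all at the transition state.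

Beyond the barriers lie the two products. The reaction energy in electronic energy between the separate, relaxed molecules of the two sides at ωB97M-V/def2-TZVP//B3LYP-D3(BJ)/def2-SVP in the gas phase on the endo path, -24.1 kcal/mol, and that on the exo path, -24.1 kcal/mol, are about the same.

And at the level used for the geometries? The barrier in electronic energy above the separated molecules at B3LYP-D3(BJ)/def2-SVP in the gas phase on the endo path, 24.4 kcal/mol, and that on the exo path, 25.4 kcal/mol, are about the same.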